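`[N-:3]=[N+:4]=[O:9].CC(C)N1C(=O)[CH:8]=[CH:2]C1=O`

All four alkene partners offer the same surroundings at the reacting atoms. C2 and C8 are the two carbons of a ring double bond, each bears one hydrogen, and each is joined to a carbonyl carbon of a five-membered imide ring. Those two carbonyl carbons are both joined to the ring nitrogen, and that nitrogen bears the group that varies. The other partner is the same throughout: nitrous oxide, `[N-:3]=[N+:4]=[O:9]`, a chain of three atoms with N3 at one end, O9 at the other and N4 in the middle. As drawn, N3 carries the formal negative charge and N4 the formal positive charge. The reaction of the isopropyl member is written `[N-:3]=[N+:4]=[O:9].CC(C)N1C(=O)[CH:8]=[CH:2]C1=O>>CC(C)N1C(=O)[C@@H:8]2[O:9][N:4]=[N:3][C@@H:2]2C1=O`.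

In every member O9-C8 and N3-C2 are the two bonds that form, and the reacting atoms make a ring of five atoms at the transition state. O9-N4 drops to a single bond, and C8-C2 drops to a single bond. The product, `CC(C)N1C(=O)[C@H:2]2[N:3]=[N:4][O:9][C@H:8]2C1=O` for the isopropyl member, has a new ring of O9, N4, N3, C2 and C8 fused to the imide ring.

The members differ in the group on the ring nitrogen: isopropyl in `CC(C)N1C(=O)[CH:8]=[CH:2]C1=O`, allyl in `C=CCN1C(=O)[CH:8]=[CH:2]C1=O`, (methoxycarbonyl)methyl in `COC(=O)CN1C(=O)[CH:8]=[CH:2]C1=O` and cyclopropyl in `O=C1[CH:8]=[CH:2]C(=O)N1C1CC1`. Between that group and C2 lie the ring nitrogen and a carbonyl carbon, and the same kinds of atom lie between the group and C8. By the atom bonded to the nitrogen, the groups fall into two pairs. In the isopropyl and cyclopropyl groups it is a carbon with one hydrogen and two further carbons, and in the cyclopropyl group those carbons close a three-membered ring. In the allyl and (methoxycarbonyl)methyl groups it is a methylene, which carries a vinyl unit in the one and an ester group in the other.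

From the structures alone, one would expect small electronic pushes to rank the members. The forecaster reasoned that the useful orbital pairing would be the filled alkene orbital with the empty orbital of the dipole. It reasoned that density fed toward C2 and C8 should ease bond formation and lower the barrier, and that density drained from them should raise it. The forecaster judged that the cyclopropyl group would donate best through its bent ring bonds and would give the lowest barrier. The forecaster expected the isopropyl group to come next as a plain alkyl donor. It thought that the allyl group would sit third, with its vinyl unit insulated by a methylene. The forecaster argued that the ester of the (methoxycarbonyl)methyl group should withdraw density from C2 and C8 and should give the highest barrier.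

Now the heights of the barriers. Barriers are counted from the separated molecules; unless something else is named they are given in electronic energy, in the gas phase, at ωB97M-V/def2-TZVP//B3LYP-D3(BJ)/def2-SVP. The blind forecast that the barriers would rise in the order the cyclopropyl member, the isopropyl member, the allyl member and the (methoxycarbonyl)methyl member stays open: the calculation does not settle it: in rising order of the barrier in electronic energy above the separated molecules at ωB97M-V/def2-TZVP//B3LYP-D3(BJ)/def2-SVP in the gas phase: the (methoxycarbonyl)methyl member, 28.5 kcal/mol, and the isopropyl member, 29.1 kcal/mol, and the cyclopropyl member, 29.2 kcal/mol, and the allyl member, 29.3 kcal/mol, about the same. The calculation finds a range of 0.8 kcal/mol between the lowest and the highest value of the barrier in electronic energy above the separated molecules at ωB97M-V/def2-TZVP//B3LYP-D3(BJ)/def2-SVP in the gas phase in the series.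

Does the reaction energy change along with the barrier from member to member? In rising order of the reaction energy in electronic energy between the separate, relaxed molecules of the two sides at ωB97M-V/def2-TZVP//B3LYP-D3(BJ)/def2-SVP in the gas phase: the (methoxycarbonyl)methyl member, -8.1 kcal/mol, and the isopropyl member, -8.0 kcal/mol, and the allyl member, -7.9 kcal/mol, and the cyclopropyl member, -7.9 kcal/mol, about the same.

The next question concerns the two new bonds at the saddle point, and it needs a measure. By bond order is meant the Wiberg bond order in the IAO basis, at B3LYP-D3(BJ)/def2-SVP. The transition state is central in all four members. Bond by bond, O9-C8 has covered 39% of the way to its product bond order at the transition state of the isopropyl member, and N3-C2 has covered 47% of the way to its product bond order. Turning to the allyl member, O9-C8 has covered 39% of the way to its product bond order at the transition state of the allyl member, and N3-C2 has covered 47% of the way to its product bond order. For the (methoxycarbonyl)methyl member, O9-C8 has covered 41% of the way to its product bond order at the transition state of the (methoxycarbonyl)methyl member, and N3-C2 has covered 48% of the way to its product bond order. The cyclopropyl member supplies the remaining pair: O9-C8 has covered 39% of the way to its product bond order at the transition state of the cyclopropyl member, and N3-C2 has covered 47% of the way to its product bond order. On average the two forming bonds stand at 43% of their change in bond order at the transition state of the isopropyl member, and on average the two forming bonds stand at 43% of their change in bond order at the transition state of the allyl member. On average the two forming bonds stand at 44% of their change in bond order at the transition state of the (methoxycarbonyl)methyl member, and on average the two forming bonds stand at 43% of their change in bond order at the transition state of the cyclopropyl member.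

A distance offers another view of the same saddle points. The optimised structures have N3-C2 measuring 1.98 Å at the transition state of the isopropyl member and N3-C2 measuring 1.98 Å at the transition state of the allyl member. The remaining two have N3-C2 measuring 1.97 Å at the transition state of the (methoxycarbonyl)methyl member and N3-C2 measuring 1.98 Å at the transition state of the cyclopropyl member.

How evenly do the two bonds develop? The computed values include a synchronicity of 0.91 at the transition state of the isopropyl member and a synchronicity of 0.91 at the transition state of the allyl member. Beside them stand a synchronicity of 0.92 at the transition state of the (methoxycarbonyl)methyl member and a synchronicity of 0.91 at the transition state of the cyclopropyl member.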